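Student: I have a barrier for this addition from one calculation; how high is it at the other levels I see quoted?

Tutor: Let us begin with the structures. The alkene `C/[CH:2]=[C:7](/C)N` carries a methyl group and a hydrogen on C2, and a methyl group and an amino group on C7. The other molecule, `[H]/N=[N:9]\[NH2:6]`, is a chain of three nitrogen atoms: N9 is doubly bonded to a nitrogen that bears one hydrogen, and singly bonded to N6, which is an amino group. In the product `[H]/N=[N:9]\[C@@:7](C)(N)[C@@H:2](C)[NH2:6]` the chain has been cut and its two parts sit on neighbouring carbons. C7-N9 forms, C2-N6 forms, and N6-N9 breaks. C7-C2, drawn double in the alkene, drops to a single bond. At the saddle point the reacting atoms C2, C7, N9 and N6 form a ring of four atoms.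

The saddle point and the minima beside it were optimised at B3LYP-D3(BJ)/def2-SVP in the gas phase; each other level is a single point on those structures. What does each level give for the barrier, and by how much does each differ from the geometry's own level?

A convention comes before any energy: barriers are counted from the separated molecules; unless something else is named they are given in electronic energy, in the gas phase, at B3LYP-D3(BJ)/def2-SVP. For the geometry's own level the result is a barrier of 58.4 kcal/mol in electronic energy above the separated molecules at B3LYP-D3(BJ)/def2-SVP in the gas phase. Next in the list stands a barrier of 65.2 kcal/mol in electronic energy above the separated molecules at B3LYP/def2-SVP//B3LYP-D3(BJ)/def2-SVP in the gas phase. The third level yields a barrier of 64.3 kcal/mol in electronic energy above the separated molecules at M06-2X/def2-TZVP//B3LYP-D3(BJ)/def2-SVP in the gas phase.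

Now the shifts, in the same order of levels. As for the second level, going from B3LYP-D3(BJ)/def2-SVP to B3LYP/def2-SVP//B3LYP-D3(BJ)/def2-SVP, in electronic energy in the gas phase, raises the barrier, counted from the separated molecules, by 6.8 kcal/mol. As for the third, going from B3LYP-D3(BJ)/def2-SVP to M06-2X/def2-TZVP//B3LYP-D3(BJ)/def2-SVP, in electronic energy in the gas phase, raises the barrier, counted from the separated molecules, by 5.9 kcal/mol.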